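`C[C@@:7](c1ccc(Cl)cc1)([CH2:1][CH:6]=[CH2:8])[CH:4]=[CH2:3]`

Six atoms make up the ring in which the bonds change at the saddle point: C7, C1, C6, C8, C3 and C4. The reaction as drawn is `C[C@@:7](c1ccc(Cl)cc1)([CH2:1][CH:6]=[CH2:8])[CH:4]=[CH2:3]>>C/[C:7](c1ccc(Cl)cc1)=[CH:4]/[CH2:3][CH2:8][CH:6]=[CH2:1]`.

Reading this as a synthetic chemist, I see one quaternary carbon, C7, carrying a methyl group, a chlorophenyl group, a vinyl arm made of C4 and C3, and an allyl arm made of C1, C6 and C8. The free ends of the two arms are C3 and C8, and C8-C3 forms. On the other side of the ring, C1-C7 breaks. C6-C1 rises to a double bond, and C7-C4 rises to a double bond. C8-C6 drops to a single bond, and C4-C3 drops to a single bond. The methyl and chlorophenyl groups stay on C7 in the product.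

As drawn, from left to right, this step is a Cope rearrangement.

Two questions come to mind for anyone planning to use this step. How high is the barrier, and what is the reaction energy? A third question concerns the numbers themselves: how far do they differ from one level to another on the same structures?

The saddle point, a chair, and the minima on both sides were optimised at B3LYP-D3(BJ)/def2-SVP in the gas phase. Every other level here is a single point on those structures. Energies are given in electronic energy at B3LYP-D3(BJ)/def2-SVP in the gas phase and a barrier is counted from the reactant at its lowest located minimum, unless something else is named.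

The step faces a barrier that comes to 30.5 kcal/mol above the reactant at its lowest located minimum, in electronic energy at B3LYP-D3(BJ)/def2-SVP in the gas phase. For its two ends, the calculation has a reaction energy of -5.9 kcal/mol between the reactant and the product, each at its lowest located minimum, in electronic energy at B3LYP-D3(BJ)/def2-SVP in the gas phase.

What do we get with the dispersion term left out and the basis set kept? This gives a barrier that comes to 33.1 kcal/mol above the reactant at its lowest located minimum, in electronic energy at B3LYP/def2-SVP//B3LYP-D3(BJ)/def2-SVP in the gas phase. The two ends then stand at a reaction energy of -8.5 kcal/mol between the reactant and the product, each at its lowest located minimum, in electronic energy at B3LYP/def2-SVP//B3LYP-D3(BJ)/def2-SVP in the gas phase. At B3LYP-D3(BJ)/def2-SVP, in electronic energy, the D3(BJ) dispersion term lowers the barrier, counted from the reactant at its lowest located minimum, by 2.6 kcal/mol.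

Next, the dispersion term goes back in and the basis set changes. The step now faces a barrier that comes to 30.4 kcal/mol above the reactant at its lowest located minimum, in electronic energy at B3LYP-D3(BJ)/def2-TZVP//B3LYP-D3(BJ)/def2-SVP in the gas phase. In electronic energy in the gas phase, the change from B3LYP-D3(BJ)/def2-SVP to B3LYP-D3(BJ)/def2-TZVP//B3LYP-D3(BJ)/def2-SVP moves the barrier, counted from the reactant at its lowest located minimum, by 0.1 kcal/mol: the two values count as about the same. For the two ends, this single point has a reaction energy of -5.8 kcal/mol between the reactant and the product, each at its lowest located minimum, in electronic energy at B3LYP-D3(BJ)/def2-TZVP//B3LYP-D3(BJ)/def2-SVP in the gas phase.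

What comes of a different functional on the same structures? Two levels remain, and they share one functional, taken with one basis set and then with another. The first of them brings a barrier that comes to 35.2 kcal/mol above the reactant at its lowest located minimum, in electronic energy at M06-2X/6-31G(d)//B3LYP-D3(BJ)/def2-SVP in the gas phase. In electronic energy in the gas phase, the change from B3LYP-D3(BJ)/def2-SVP to M06-2X/6-31G(d)//B3LYP-D3(BJ)/def2-SVP raises the barrier, counted from the reactant at its lowest located minimum, by 4.7 kcal/mol. Its two ends stand at a reaction energy of -4.7 kcal/mol between the reactant and the product, each at its lowest located minimum, in electronic energy at M06-2X/6-31G(d)//B3LYP-D3(BJ)/def2-SVP in the gas phase.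

The remaining level brings a barrier that comes to 35.9 kcal/mol above the reactant at its lowest located minimum, in electronic energy at M06-2X/def2-TZVP//B3LYP-D3(BJ)/def2-SVP in the gas phase. In electronic energy in the gas phase, the change from B3LYP-D3(BJ)/def2-SVP to M06-2X/def2-TZVP//B3LYP-D3(BJ)/def2-SVP raises the barrier, counted from the reactant at its lowest located minimum, by 5.4 kcal/mol. Its two ends stand at a reaction energy of -4.0 kcal/mol between the reactant and the product, each at its lowest located minimum, in electronic energy at M06-2X/def2-TZVP//B3LYP-D3(BJ)/def2-SVP in the gas phase.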